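Which bonds have to break in `CC(C)C[c:5]1[n:1][s:8][c:9](=O)[o:6]1>>CC(C)C[C:5]#[N+:1][S-:8].O=[C:9]=[O:6]`, and what should I take from this step?

As drawn, from left to right, this step is a loss of carbon dioxide from a 1,3,4-oxathiazol-2-one to a nitrile sulfide.

Two bonds break, C5-O6 and S8-C9, and the ring comes apart into two molecules. No bond on the product side joins atoms that are unbonded in the reactant. The reactant is a five-membered ring with an isobutyl group on one carbon and a carbonyl oxygen on the other. Read round the ring, C5 is bonded to N1, N1 to S8, S8 to C9, C9 to O6, and O6 back to C5. The isobutyl group stands on C5 and the carbonyl oxygen on C9, while N1 and S8 carry no substituent. On the product side, carbon dioxide holds C9 between O6 and the former carbonyl oxygen, with a double bond to each. The nitrile sulfide is an open chain: the isobutyl group on C5, a triple bond between C5 and N1, and S8 at the end, joined to N1. It carries a formal positive charge on N1 and a formal negative charge on S8.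

The two levels differ in how the energy is computed, not in the structures: the geometries are those of B3LYP-D3(BJ)/def2-SVP; reaction energies are differences between the separate, relaxed molecules of the two sides; the comparison is of electronic energies in the gas phase. The reaction energy of this step is 16.7 kcal/mol at M06-2X/def2-TZVP, 21.1 kcal/mol at ωB97M-V/def2-TZVP, a shift of +4.4 kcal/mol. Among the 261 steps counted for this class, the same change of level shifts the reaction energy by +4.7 kcal/mol in the median, by +4.4 kcal/mol to +5.0 kcal/mol in eight of ten; this step is among those counted and lies at the lower end of that span. With a further step of this class in hand, its reaction energy at M06-2X/def2-TZVP plus 4.7 kcal/mol stands for the one at ωB97M-V/def2-TZVP, usually to within 0.3 kcal/mol (how far that span reaches from its median); such a margin covers the move from one level to the other and says nothing of the error left at the second. This step by the rule: 16.7 kcal/mol plus 4.7 kcal/mol comes to 21.4 kcal/mol, where ωB97M-V/def2-TZVP gives 21.1 kcal/mol, a gap of 0.3 kcal/mol, inside the margin.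

How often such an estimate holds was counted on some computed cases of the class; for further cases it may hold less often.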